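`CC(C)(C)[C:2]#[N+:3][CH2-:6].c1coc([C:4]#[CH:9])n1`

Two bonds have to be made, C2-C4 and C6-C9, both joining carbon to carbon, and the drawing marks none as broken: `CC(C)(C)[C:2]#[N+:3][CH2-:6].c1coc([C:4]#[CH:9])n1>>CC(C)(C)[C:2]1=[N:3][CH2:6][CH:9]=[C:4]1c1ncco1`.

In the nitrile ylide, `CC(C)(C)[C:2]#[N+:3][CH2-:6]`, C2 carries the tert-butyl group and is joined to N3, which bears a formal plus charge. N3 is joined in turn to C6, a methylene end with a formal minus charge. In the alkyne, `c1coc([C:4]#[CH:9])n1`, C4 is attached to a five-membered ring holding one oxygen and one nitrogen, and C9 is the terminal carbon with its hydrogen.

The step drawn here, read from left to right, is a 1,3-dipolar cycloaddition of a nitrile ylide to an alkyne.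

The product, `CC(C)(C)[C:2]1=[N:3][CH2:6][CH:9]=[C:4]1c1ncco1`, has a new five-membered ring. In that ring N3 stands between C2 and C6, C2 is attached to C4, and C6 is attached to C9. C4-C9 is drawn double in the product and triple in the alkyne, and C2-N3 is drawn double in the product and triple in the nitrile ylide. The tert-butyl group stays on C2, and the ring with the oxygen and the nitrogen stays on C4.

Energies and bond orders come next, and they need their terms. The setting, unless another is named: electronic energy, B3LYP-D3(BJ)/def2-SVP, the gas phase; a barrier is measured from the complex of the two partners. Charges are IAO charges and bond orders are Wiberg bond orders in the IAO basis.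

The atoms to look at are the two pairs that must join, C2 with C4 and C6 with C9. How far apart do these pairs stand, and what is the energy, near the start of the stretch of the path in which the bonds change? In the calculation, the point at 1% of the stretch of the path in which the bonds change has an electronic energy at B3LYP-D3(BJ)/def2-SVP in the gas phase of 3.6 kcal/mol above the complex of the two partners, with 2.79 Å for C2-C4 (bond order 0.04), 2.86 Å for C6-C9 (0.06).

How high is the barrier of the step? The calculation gives a barrier of 6.4 kcal/mol at B3LYP-D3(BJ)/def2-SVP in the gas phase, in electronic energy, above the complex of the two partners, and beside it stands a barrier of 7.8 kcal/mol at ωB97M-V/def2-TZVP//B3LYP-D3(BJ)/def2-SVP in the gas phase, in electronic energy, above the complex of the two partners.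

Where on the path does the transition state lie? The transition state comes at 27% of the stretch of the path in which the bonds change.

And what is its position in bond order? At the transition state the two forming bonds stand, on average, at 17% of their change in bond order; under 40% counts as early and over 60% as late, so it is early; the per cent of the stretch measures something else, the place on the way. The path has a single stage.

What are the lengths and bond orders of C2-C4 and C6-C9 at a point beyond the transition state? The point at 51% of the stretch of the path in which the bonds change has an electronic energy at B3LYP-D3(BJ)/def2-SVP in the gas phase of 4.6 kcal/mol below the complex of the two partners, with 2.34 Å for C2-C4 (bond order 0.41), 2.02 Å for C6-C9 (0.63).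

The path goes on beyond the point at 51% of that stretch: the energy there is still 85.4 kcal/mol above the minimum at the product end of the path. The whole step has a reaction energy of -90.0 kcal/mol at B3LYP-D3(BJ)/def2-SVP in the gas phase, in electronic energy, between the minima at the two ends of the path.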